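A forecaster working on this step had only the structures in hand: the two molecules, the ring they close, the bonds that change, the level and the medium. No energy, length or charge from the calculation lay before it. The step as drawn is `Br[C:1]([CH:4]=[CH2:5])=[CH2:3].O=[N+]([O-])c1cccc(C[CH:9]=[O:6])c1>>O=[N+]([O-])c1cccc(C[C@H:9]2[CH2:3][C:1](Br)=[CH:4][CH2:5][O:6]2)c1`.

As drawn, from left to right, this step is a hetero-Diels-Alder reaction of a diene with a heterodienophile.

Partner A is `[CH2:5]=[CH:4][C:1](=[CH2:3])Br`, which bears C1, C3, C4 and C5, and partner B is `[O:6]=[CH:9]Cc1cccc([N+](=O)[O-])c1`, which bears O6 and C9. Partner A carries a bromine on the internal carbon C1, and C4 joins C1 to C5. Its two ends are the methylene carbons C3 and C5. Partner B is an aldehyde with C9 as the carbonyl carbon and O6 as its oxygen. A methylene links C9 to a benzene ring, which bears a nitro group in the meta position. In the product, C3-C9 and C5-O6 are new bonds, and they close a six-membered ring of C1, C3, C4, C5, O6 and C9. C1-C4 rises to a double bond, while C3-C1, C4-C5 and C9-O6 each drop to a single bond. The bromine stays on C1, and the benzene ring, the nitro group and the methylene next to C9 appear unchanged in the product. The path treated here is the exo one, and the reacting atoms form a ring of six atoms at the transition state.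

The forecaster judged the two partners to be poorly matched electronically. It reasoned that the methylene keeps the nitro group remote from the carbonyl, and that the acceptor orbital would be lowered only weakly. The forecaster thought the bromine a weak sigma withdrawer and a weak pi donor, so that the diene would not be strongly enriched. A thermal, uncatalysed addition of this carbonyl group to the diene should therefore demand a climb above that of an all-carbon case. On the lengths, the forecaster reasoned that the nucleophilic end of the diene would pair with the electrophilic carbonyl carbon. C3-C9 should therefore be the shorter of the two forming bonds at the transition state. C5-O6 was thought to stay long, because the oxygen lone pairs would engage late and the resulting bond would be intrinsically short and stiff. Bond progress should be only moderate, and the forecaster concluded that the transition state would sit roughly midway along the path.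

Now to the calculation itself. Here the level is ωB97M-V/def2-TZVP//B3LYP-D3(BJ)/def2-SVP in the gas phase, energies are told in electronic energy and a barrier is measured from the separated molecules, save where something else is named. The balance of the whole step comes out as a -30.4 kcal/mol reaction energy between the separate, relaxed molecules of the two sides, in electronic energy at ωB97M-V/def2-TZVP//B3LYP-D3(BJ)/def2-SVP in the gas phase. With a surrounding medium in the model, the barrier, counted from the separated molecules, rises by 1.1 kcal/mol on the way from the gas phase into the SMD (solvation model based on density) continuum model of toluene, at B3LYP-D3(BJ)/def2-SVP, in electronic energy. Turning to a second medium, the barrier, counted from the separated molecules, rises by 2.0 kcal/mol on the way from the gas phase into the SMD (solvation model based on density) continuum model of acetonitrile, at B3LYP-D3(BJ)/def2-SVP, in electronic energy. Back in the gas phase, one set of structures, the saddle point and the minima on both sides as optimised at B3LYP-D3(BJ)/def2-SVP, gives a barrier in electronic energy above the separated molecules in the gas phase of 17.1 kcal/mol at B3LYP-D3(BJ)/def2-SVP, 15.3 kcal/mol at PBE0-D3(BJ)/def2-SVP, 20.4 kcal/mol at ωB97X-D/def2-SVP, 23.6 kcal/mol at ωB97X-D/def2-TZVP and 23.1 kcal/mol at ωB97M-V/def2-TZVP. The blind forecast of 29.0 kcal/mol for the barrier in electronic energy above the separated molecules at ωB97M-V/def2-TZVP//B3LYP-D3(BJ)/def2-SVP in the gas phase turned out 5.9 kcal/mol too high.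

What goes into the climb at the saddle point? The electronic distortion energy of partner B at B3LYP-D3(BJ)/def2-SVP in the gas phase, 14.8 kcal/mol, is smaller than that of partner A, 25.4 kcal/mol. Against these distortions stands an electronic interaction energy of -23.0 kcal/mol between the two distorted partners at the transition state at B3LYP-D3(BJ)/def2-SVP in the gas phase. The frontier orbitals of the separate partners come next, with the HOMO of partner A at -6.8 eV at B3LYP-D3(BJ)/def2-SVP and the LUMO of partner B at -2.5 eV at B3LYP-D3(BJ)/def2-SVP. The other pairing has the HOMO of partner B at -7.4 eV at B3LYP-D3(BJ)/def2-SVP and the LUMO of partner A at -1.3 eV at B3LYP-D3(BJ)/def2-SVP. The gap from the HOMO of partner B to the LUMO of partner A at B3LYP-D3(BJ)/def2-SVP, 6.1 eV, is larger than the gap from the HOMO of partner A to the LUMO of partner B at B3LYP-D3(BJ)/def2-SVP, 4.2 eV.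

The geometry of the saddle point begins with the carbon-carbon contact. The optimised structure has C3-C9 at 2.02 Å at the transition state. The forecast of 2.05 Å for C3-C9 turned out 0.03 Å too long, which counts as a hit. At the oxygen end, the same structure shows C5-O6 at 2.09 Å. The forecast of 2.45 Å for C5-O6 turned out 0.36 Å too long. The finished ring has C3-C9 at 1.53 Å at the product end of the path and C5-O6 at 1.41 Å.

The electronic side of the saddle point needs a convention of its own. Bond orders are Wiberg bond orders in the IAO basis and charges are IAO charges, at B3LYP-D3(BJ)/def2-SVP. The two new bonds show a bond order of 0.48 for C3-C9 at the transition state and a bond order of 0.32 for C5-O6. The old double bonds show a bond order of 1.40 for C3-C1, a bond order of 1.50 for C4-C5 and a bond order of 1.45 for C9-O6. Between the two double bonds of the diene lies a bond order of 1.38 for C1-C4. On the carbonyl, the reactant end of the path has C9 with a charge of 0.28 e at the reactant end of the path and O6 with a charge of -0.38 e. At the transition state the same atoms carry C9 with a charge of 0.17 e at the transition state and O6 with a charge of -0.46 e. At the diene end that closes on oxygen, C5 with a charge of -0.26 e at the reactant end of the path stands beside C5 with a charge of -0.12 e at the transition state.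

How far have the forming bonds come? C3-C9 has made 49% of its change in bond order, and C5-O6 has made 33% of its change in bond order. On average the two forming bonds stand at 41% of their change in bond order. C3-C9 is further along than C5-O6 at the transition state, with a synchronicity of 0.81 at the transition state. The path has a single stage. The blind forecast that the transition state would be central holds: the saddle point is central.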